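On seeing `[O:2]=[CH:7][O:9][CH2:8][C:1]#[CH:6]>>[O:2]([C:1]1=[CH:6][CH2:8]1)[CH:7]=[O:9]`, the forecaster thought of a single rearrangement inside one molecule. What must a sceptical reader check before going along with that thought? The drawing comes before any energy. O9 is bonded to C7 and to C8. O2 is the doubly bonded oxygen on C7, and C8 is bonded to C1, which carries the triple bond to C6. In the product, C1, C6 and C8 make a ring of three atoms, and O2 is bonded to C1. Three bonds carry the change: O9-C8 breaks, O2-C1 forms and C8-C6 forms. C7-O9 rises to a double bond, O2-C7 drops to a single bond, and C1-C6 drops from a triple to a double bond.

What should a reader of the structures alone conclude from this? The forecaster reasoned, mistakenly, that C8 would have no substituent to stabilise the positive character developing as its bond to O9 stretched; C8 is propargylic, and the alkyne can give some stabilisation by conjugation. It reasoned that C6 would be a poor nucleophile, and that the ring bond would form only at short range. The forecaster judged the three-membered ring to be costly to build, and it judged the step to be strongly uphill. Because the step should cost so much, the transition state was expected to be late and to resemble the product. The breaking bond would then be long, and the forming C8-C6 bond would already be short. The forecaster argued that the barrier would reflect both the ring being built and what it took to be the poorly stabilised ionic character of the migrating framework.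

Testing any of this needs two energies, and a convention for them. The level is ωB97M-V/def2-TZVP//B3LYP-D3(BJ)/def2-SVP in the gas phase and the energies are given in electronic energy, unless something else is named; a barrier is counted from the minimum at the reactant end of the path. What does the product cost? The calculation returns a reaction energy in electronic energy between the minima at the two ends of the path at ωB97M-V/def2-TZVP//B3LYP-D3(BJ)/def2-SVP in the gas phase that comes to 20.0 kcal/mol. And how high is the pass between the two ends? The computed answer is a barrier of 71.7 kcal/mol in electronic energy above the minimum at the reactant end of the path at ωB97M-V/def2-TZVP//B3LYP-D3(BJ)/def2-SVP in the gas phase. The blind forecast of 62.0 kcal/mol for the barrier in electronic energy above the minimum at the reactant end of the path at ωB97M-V/def2-TZVP//B3LYP-D3(BJ)/def2-SVP in the gas phase lies 9.7 kcal/mol under the calculated value.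

Next comes the geometry of the saddle point, bond by bond. What happens to the bond that breaks? The optimised reactant has O9-C8 measuring 1.44 Å at the reactant end of the path, and the saddle point has O9-C8 measuring 2.03 Å at the transition state. The forecast of 2.05 Å for O9-C8 is 0.02 Å longer than the calculated value and counts as a hit. What of the bond that closes the ring? The product end has C8-C6 measuring 1.54 Å at the product end of the path, and the saddle point has C8-C6 measuring 2.26 Å at the transition state. The forecast of 1.95 Å for C8-C6 is 0.31 Å shorter than the calculated value. The third bond needs the same question. The saddle point has O2-C1 measuring 1.63 Å, and the product end has O2-C1 measuring 1.35 Å at the product end of the path. O9-C8 at the transition state, 2.03 Å, is longer than O2-C1, 1.63 Å.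

Distances alone leave open how much of each bond is present. By bond order is meant the Wiberg bond order in the IAO basis, by charge the IAO charge, at B3LYP-D3(BJ)/def2-SVP. The two forming bonds come with C8-C6 with a bond order of 0.39 at the transition state and O2-C1 with a bond order of 0.58. The bond order of O2-C1 at the transition state, 0.58, is larger than that of C8-C6, 0.39. The breaking bond stands at O9-C8 with a bond order of 0.32 at the transition state. Around the formate carbon the calculation has C7-O9 with a bond order of 1.57 and O2-C7 with a bond order of 1.35, and the alkyne carbons show C1-C6 with a bond order of 2.20.

What do the atoms carry meanwhile? One oxygen pair reads -0.33 e on O9 at the reactant end of the path and -0.41 e on O9 at the transition state. The other oxygen pair reads -0.42 e on O2 at the reactant end of the path and -0.35 e on O2 at the transition state. The terminal carbon has -0.20 e on C6 at the reactant end of the path and -0.31 e on C6 at the transition state.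

How far has each bond travelled on its own way? C8-C6 has covered 40% of the way to its product bond order. O2-C1 has covered 57% of the way to its product bond order. O9-C8 has covered 65% of the way to its product bond order. At the transition state, C8-C6 is less advanced than O9-C8. Does the path pause anywhere between its ends? Along the path the bonds change in one stage. One question remains, the look of the transition state as a whole. On average the three forming and breaking bonds stand at 54% of their change in bond order at the transition state. The blind forecast that the transition state would be late does not hold: the transition state is central.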